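What is the barrier for this step, and from where should I count it?

Start with the drawing, `CC(=O)[CH:1]=[N+:7]=[N-:3].COC(OC)[C:6]#[CH:8]>>COC(OC)[C:6]1=[CH:8][C@H:1](C(C)=O)[N:7]=[N:3]1`. An acetyl group and one hydrogen sit on C1, and C1 is bonded to N7, with N3 at the end of the chain. In the alkyne, C8 carries a hydrogen, while C6 carries a carbon bearing two methoxy groups. Two bonds form, C1-C8 and N3-C6, and these close a ring of five atoms. C1-N7 drops to a single bond, so C1 ends up as a saturated ring carbon. The product ring holds one double bond at C8-C6 and another at N7-N3.

As drawn, from left to right, this step is a 1,3-dipolar cycloaddition of a diazo compound to an alkyne.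

A forecaster saw these structures and reasoned that the acetyl group should pull electron density from the dipole. It judged the diazo compound to be a relatively sluggish partner. The forecaster expected a strongly exothermic step, since two pi bonds give way to two sigma bonds. It thought the saturated C1 and the nitrogen-nitrogen double bond would temper that gain.

Now to your question. For the numbers, what follows is electronic energy at ωB97M-V/def2-TZVP on geometries from B3LYP-D3(BJ)/def2-SVP in the gas phase, with each barrier counted from the separated molecules, wherever nothing else is named. For this saddle point the calculation gives a barrier of 16.0 kcal/mol at ωB97M-V/def2-TZVP//B3LYP-D3(BJ)/def2-SVP in the gas phase, in electronic energy, above the separated molecules. The blind forecast of 22.0 kcal/mol for the barrier in electronic energy above the separated molecules at ωB97M-V/def2-TZVP//B3LYP-D3(BJ)/def2-SVP in the gas phase proved 6.0 kcal/mol too high.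

Next comes the starting point of the count. The two partners can also lie together in a complex, and that minimum is a second place to count from. The same saddle point then carries a barrier of 22.3 kcal/mol at ωB97M-V/def2-TZVP//B3LYP-D3(BJ)/def2-SVP in the gas phase, in electronic energy, above the complex of the two partners. Counted from the complex of the two partners the barrier in electronic energy at B3LYP-D3(BJ)/def2-SVP in the gas phase is 8.7 kcal/mol higher than counted from the separated molecules. The depth of the complex is no sharp number here: in a double-zeta basis close partners borrow each other's basis functions, and that lowers both the complex and the transition state by a few kcal/mol against the separated molecules.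

Now let us turn to the level of theory. Level after level on the same structures (the saddle point and the minima on both sides, from B3LYP-D3(BJ)/def2-SVP), the barrier in electronic energy above the separated molecules in the gas phase reads 12.2 kcal/mol at B3LYP-D3(BJ)/def2-SVP, 15.6 kcal/mol at B3LYP-D3(BJ)/def2-TZVP, 18.0 kcal/mol at M06-2X/def2-TZVP, 16.8 kcal/mol at ωB97X-D/6-311+G(d,p) and 16.0 kcal/mol at ωB97M-V/def2-TZVP. Each value can also be read as a shift from the level of the geometries. Staying with the same functional, with B3LYP-D3(BJ)/def2-SVP as the reference, B3LYP-D3(BJ)/def2-TZVP//B3LYP-D3(BJ)/def2-SVP gives a barrier, counted from the separated molecules, that is 3.4 kcal/mol higher, in electronic energy in the gas phase. Moving to another functional, with B3LYP-D3(BJ)/def2-SVP as the reference, M06-2X/def2-TZVP//B3LYP-D3(BJ)/def2-SVP gives a barrier, counted from the separated molecules, that is 5.8 kcal/mol higher, in electronic energy in the gas phase. A third choice gives one more shift: with B3LYP-D3(BJ)/def2-SVP as the reference, ωB97X-D/6-311+G(d,p)//B3LYP-D3(BJ)/def2-SVP gives a barrier, counted from the separated molecules, that is 4.6 kcal/mol higher, in electronic energy in the gas phase.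

The medium comes last. The barrier, counted from the separated molecules, rises by 3.2 kcal/mol on the way from the gas phase into a conductor-like polarizable continuum model of acetonitrile, at B3LYP-D3(BJ)/def2-SVP, in electronic energy. With the second model of that solvent, the barrier, counted from the separated molecules, rises by 2.3 kcal/mol on the way from the gas phase into the SMD (solvation model based on density) continuum model of acetonitrile, at B3LYP-D3(BJ)/def2-SVP, in electronic energy. In the remaining medium, the barrier, counted from the separated molecules, rises by 1.8 kcal/mol on the way from the gas phase into a conductor-like polarizable continuum model of toluene, at B3LYP-D3(BJ)/def2-SVP, in electronic energy.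

That leaves where the step leads. The path starts the account with a -38.6 kcal/mol reaction energy at B3LYP-D3(BJ)/def2-SVP in the gas phase, in electronic energy, between the minima at the two ends of the path. The same path also has a -43.7 kcal/mol reaction energy at ωB97M-V/def2-TZVP//B3LYP-D3(BJ)/def2-SVP in the gas phase, in electronic energy, between the minima at the two ends of the path. The two sides give a -50.9 kcal/mol reaction energy at ωB97M-V/def2-TZVP//B3LYP-D3(BJ)/def2-SVP in the gas phase, in electronic energy, between the separate, relaxed molecules of the two sides. The blind forecast of -35.0 kcal/mol for the reaction energy in electronic energy between the separate, relaxed molecules of the two sides at ωB97M-V/def2-TZVP//B3LYP-D3(BJ)/def2-SVP in the gas phase proved 15.9 kcal/mol too high.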